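The fluoro member and the chloro member, in that order: `O=[C:11]1[C@H:4]2[CH:5]=[C:3](F)[C@@H:7]([O:1]1)[C:9](c1cccs1)=[CH:8]2>>O=[C:11]=[O:1].F[c:3]1[cH:5][cH:4][cH:8][c:9](-c2cccs2)[cH:7]1` and `O=[C:11]1[C@H:4]2[CH:5]=[C:3](Cl)[C@@H:7]([O:1]1)[C:9](c1cccs1)=[CH:8]2>>O=[C:11]=[O:1].Cl[c:3]1[cH:5][cH:4][cH:8][c:9](-c2cccs2)[cH:7]1`. The pair shown is made of two reactions of a single class: from left to right as drawn, a retro-Diels-Alder loss of carbon dioxide from the bicyclic adduct of a 2-pyrone and an alkyne each time.

Both reactions start from the same bicyclic skeleton, in which the bridgehead atoms C4 and C7 are linked by three bridges: C5 and C3 joined by a double bond, C8 and C9 joined by a double bond, and the ester bridge of C11 and O1. In both members C9 carries a thienyl group. The left-hand side of each reaction is one molecule; the right-hand side is two, carbon dioxide and a benzene ring bearing the thienyl group and a halogen. Two bonds are gone: C4-C11 and C7-O1. C11, O1 and the carbonyl oxygen make up the carbon dioxide, in which O1-C11 rises to a double bond. The six carbons C3, C5, C4, C8, C9 and C7 make up the benzene ring. C4-C5, C4-C8, C3-C7 and C7-C9 are drawn single on the left-hand side and are bonds of that ring on the right-hand side, as are C5-C3 and C8-C9, drawn double on the left-hand side.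

The one group changed from one member to the other is the halogen on C3: fluorine in the fluoro member, chlorine in the chloro member. On the left-hand side C3 is an end of C5-C3 and stands next to C7, an end of the breaking C7-O1; from C4, an end of the breaking C4-C11, it is two bonds away through C5. On the right-hand side the halogen sits on C3 of the benzene ring, with C7 between it and C9, the carbon bearing the thienyl group.

Only the kind of energy changes; level and medium stay B3LYP-D3(BJ)/def2-SVP and the gas phase; structures are not part of the comparison: reactants and products are those of B3LYP-D3(BJ)/def2-SVP, and so are the harmonic frequencies; lower means more negative or less positive, and a lower member is named only where the two differ by more than 1.0 kcal/mol; either member's reaction energy is a difference between the separate, relaxed molecules of the two sides: right-hand side less left-hand side; the conditions behind a free energy are an ideal gas at 1 atm for each molecule, and 298.15 K; both reactions split one molecule into two; the entropy gained with the new free motion enters only the free energy, with a minus sign. In electronic energy the reaction energy of the fluoro member is -49.6 kcal/mol and that of the chloro member -47.3 kcal/mol; the two differ by 2.3 kcal/mol, with the fluoro member the lower. The fluoro member has a reaction energy of -63.1 kcal/mol in free energy, the chloro member one of -60.7 kcal/mol: the fluoro member is lower in reaction energy by 2.4 kcal/mol. The difference, the chloro member's reaction energy less the fluoro member's, is itself a reaction energy: that of a formal exchange, the chloro member's reaction run forwards and the fluoro member's run backwards. The fluoro member's reaction energy shifts by -13.5 kcal/mol between electronic energy and free energy; the chloro member's shifts by -13.4 kcal/mol; that takes the difference from +2.3 kcal/mol to +2.4 kcal/mol: a change of 0.1 kcal/mol. Within the class (326 counted pairs from 245 reactions), by size, reaction energies shift by 13.4 kcal/mol in the median and differences change by 0.4 kcal/mol; eight in ten differences change by no more than 0.8 kcal/mol; ranking is possible in electronic energy for 247 pairs: in free energy the ranking comes out the same in 213, opposite in none, too close to call in 34; this pair was itself counted. For one more pair from the class, the difference in free energy can be put equal to the one in electronic energy, a rule that is off by 0.8 kcal/mol or less eight times out of ten; of the 247 ranked pairs the ranking survives in 213; for a single reaction energy the median shift is 13.4 kcal/mol, two times the difference's 0.4 kcal/mol or more; agreement between the two settings is counted; the accuracy of the harmonic treatment is a separate matter. For this pair the rule is off by 0.1 kcal/mol, a miss within the 0.8 kcal/mol that covers eight pairs in ten; the ranking is the same both times: the fluoro member lies lower in electronic energy and in free energy.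

How often such an estimate holds was counted on some computed cases of the class; for further cases it may hold less often.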